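`C[Si](C)(C)[C:1]([CH:3]=[CH2:5])=[CH2:6].N#C[C:8]#[CH:2]>>C[Si](C)(C)[C:1]1=[CH:3][CH2:5][C:8](C#N)=[CH:2][CH2:6]1`

`CC(C)(C)[C:1]([CH:3]=[CH2:5])=[CH2:6].N#C[C:8]#[CH:2]>>CC(C)(C)[C:1]1=[CH:3][CH2:5][C:8](C#N)=[CH:2][CH2:6]1`

Read from left to right, both reactions drawn here are of one class: each is a Diels-Alder reaction with an alkyne as the dienophile.

The trimethylsilyl member and the tert-butyl member share one dienophile, an alkyne whose triple bond joins C8 and C2: C8 carries a cyano group and C2 carries a hydrogen. They also share one diene skeleton, a chain of four carbons, C6, C1, C3 and C5, with double bonds at C1-C6 and C5-C3 and methylene ends at C5 and C6. Two bonds form, C5-C8 and C6-C2, and no bond breaks outright. C1-C6 and C5-C3 each drop to a single bond, C3-C1 rises to a double bond, and C8-C2 passes from triple to double. The one change between the members is the group on C1: a trimethylsilyl group, attached through silicon, in the trimethylsilyl member, and a tert-butyl group, attached through its central carbon, in the tert-butyl member. C1 takes part in neither new bond; it stands directly next to C6, which does. Each product is a six-membered ring of C1, C3, C5, C8, C2 and C6, with double bonds at C3-C1 and C8-C2 and methylene carbons at C5 and C6. The group on C1 and the cyano group on C8 stand opposite each other across the ring.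

Two barriers that lie 1.0 kcal/mol or less apart count as too close to call; every barrier below is an electronic energy at B3LYP-D3(BJ)/def2-SVP; no structure is optimised anew in the solvent model: the geometries are the gas-phase ones; a barrier means, for both members, the height above the separated molecules.

The barriers in the gas phase are 11.5 kcal/mol for the trimethylsilyl member and 10.3 kcal/mol for the tert-butyl member, a gap of 1.2 kcal/mol with the tert-butyl member as the lower.

In a conductor-like polarizable continuum model of toluene the calculation gives 11.2 kcal/mol for the trimethylsilyl member and 9.8 kcal/mol for the tert-butyl member; the tert-butyl member's is the lower by 1.4 kcal/mol.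

Between the gas phase and the conductor-like model of toluene the two barriers move by -0.3 kcal/mol (the trimethylsilyl member) and -0.5 kcal/mol (the tert-butyl member); the gap, the tert-butyl member's barrier less the trimethylsilyl member's, goes from -1.2 kcal/mol to -1.4 kcal/mol: a move of 0.2 kcal/mol.

With 95 pairs of 130 reactions of this class counted, a single barrier moves by a median of 0.5 kcal/mol, the gap of a pair by a median of 0.2 kcal/mol, signs left aside; eight of ten gaps stay within 0.4 kcal/mol; among the 60 pairs with a called gap in the gas phase the order is the same in the conductor-like model of toluene for 58, the other way round for none and too close to call for 2; the count takes in this pair too.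

When a further pair of the class is taken up, what the gap is in the gas phase serves as the estimate in the conductor-like model of toluene, and eight of ten stay within 0.4 kcal/mol of that; a single barrier is another matter: its median move, 0.5 kcal/mol, is at least twice the gap's, 0.2 kcal/mol; the 0.4 kcal/mol comes from the spread of the gaps' moves and says nothing of the error of the continuum model.

This pair's own move of the gap, 0.2 kcal/mol, lies within the 0.4 kcal/mol that covers eight cases of ten; and the order stands: the lower barrier is the tert-butyl member's in the gas phase and in the conductor-like model of toluene.

How often such an estimate holds was counted on some computed cases of the class; for further cases it may hold less often.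

Outside that comparison, on the same geometries, the more reliable ωB97M-V/def2-TZVP gives gas-phase barriers of 18.0 kcal/mol for the trimethylsilyl member and 17.6 kcal/mol for the tert-butyl member.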